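`C=C[C:5]#[N+:7][O-:2].C/[CH:3]=[N:4]/C>>C=C[C:5]1=[N:7][O:2][C@H:3](C)[N:4]1C`

`[CH:5]#[N+:7][O-:2].C/[CH:3]=[N:4]/C>>C[C@@H:3]1[O:2][N:7]=[CH:5][N:4]1C`

Read from left to right, both reactions drawn here are of one class: each is a 1,3-dipolar cycloaddition of a nitrile oxide to an imine.

Same in both: the partner is the imine with a methyl group on C3 and a methyl group on N4, and it meets a nitrile oxide with the chain C5-N7-O2, positive charge on N7 and negative charge on O2. Two bonds form in each reaction, C5-N4 and O2-C3. C5-N7, triple in the nitrile oxide, is double in the product; N4-C3, double in the imine, drops to a single bond. Nothing drawn breaks outright. The one group changed sits on C5, an atom that gains a bond: the vinyl member carries a vinyl group there, the hydrogen member a hydrogen. Each product is a five-membered ring of C5, N7, O2, C3 and N4, with C3 a stereocentre holding the methyl group and a hydrogen. In the vinyl member, the carbon-carbon double bond of the group is drawn alike on both sides.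

Either member's barrier starts from the separated molecules; each structure is the one optimised at B3LYP-D3(BJ)/def2-SVP, whatever the level of its energy; electronic energy and the gas phase hold for every barrier here; gaps of 1.0 kcal/mol or less are left uncalled.

At B3LYP-D3(BJ)/def2-SVP, the vinyl member has a barrier of 4.8 kcal/mol and the hydrogen member one of 9.1 kcal/mol, a gap of 4.3 kcal/mol with the vinyl member as the lower.

The barriers at ωB97M-V/def2-TZVP are 9.1 kcal/mol for the vinyl member and 13.0 kcal/mol for the hydrogen member: the two lie 3.9 kcal/mol apart, and the vinyl member has the lower barrier.

The change from B3LYP-D3(BJ)/def2-SVP to ωB97M-V/def2-TZVP moves the vinyl member's barrier by +4.3 kcal/mol and the hydrogen member's by +3.9 kcal/mol; the gap, the hydrogen member's barrier less the vinyl member's, goes from +4.3 kcal/mol to +3.9 kcal/mol: a move of 0.4 kcal/mol.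

Taking the counted pairs of the class together, 70 pairs of 61 reactions, a barrier's move has a median size of 4.0 kcal/mol, a gap's move one of 0.6 kcal/mol, and eight of ten gaps move by no more than 1.0 kcal/mol; where the gap is called at B3LYP-D3(BJ)/def2-SVP, in 59 pairs, the order holds at ωB97M-V/def2-TZVP in 45, turns in 1 and is too close to call in 13; this pair is one of those counted.

As for a further pair of this class, the gap at ωB97M-V/def2-TZVP is usually found within 1.0 kcal/mol of the gap at B3LYP-D3(BJ)/def2-SVP; a barrier by itself moves by 4.0 kcal/mol in the median, at least twice as far as a gap (0.6 kcal/mol); what is counted is how the change of level carries through a pair, not the error of either level.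

Worked on this pair: a move of 0.4 kcal/mol, within the 1.0 kcal/mol that eight of ten keep; the order of the two holds, with the vinyl member the lower at B3LYP-D3(BJ)/def2-SVP as at ωB97M-V/def2-TZVP.

How often such an estimate holds was counted on some computed cases of the class; for further cases it may hold less often.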